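How far does the barrier of this step depend on the kind of calculation, and what can I carry over to the next step of its sort?

Look at the groups on the reacting atoms in the drawing: `C=C(C)[N@H+:9]([O-:3])[C:2](N)=O>>C=C(C)[NH:9][O:3][C:2](N)=O`. A carbon-oxygen bond forms and a carbon-nitrogen bond breaks: this step and the other members of its class, steps that start from one molecule, taken from a public data set and computed anew, share this pattern of bonds. The class takes in which changing bonds share an atom and leaves out all else in a structure; in size the members go up to 10 non-hydrogen atoms.

The reactant is a small open-chain molecule, and its three reacting atoms are O3, N9 and C2. N9 stands in the middle of them, bonded to both O3 and C2, and it carries a formal positive charge. O3 is bonded to N9 alone and carries a formal negative charge. N9 also bears one hydrogen and an alkenyl group, attached through a carbon that holds a methyl group and a double bond to a methylene end. C2 is a carbonyl carbon: it bears a doubly bonded oxygen and an amino group, and its third bond runs to N9. The oxygen and the carbon that must join are both neighbours of N9. In this step N9-C2 breaks and C2-O3 forms, and the carbonyl carbon changes partner from N9 to O3. What is new in the product is the C2-O3 bond: O3 now joins N9 to C2, C2 bears O3 where it bore N9, and neither O3 nor N9 carries a formal charge.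

Counted from the minimum at the reactant end of the path: electronic energies, gas phase, geometries from B3LYP-D3(BJ)/def2-SVP throughout. The barrier of this step: 20.6 kcal/mol at M06-2X/def2-TZVP; 20.5 kcal/mol at ωB97M-V/def2-TZVP; the move, -0.1 kcal/mol. Among the 145 steps of its class computed alike the median move is -2.1 kcal/mol; between -3.2 kcal/mol and +0.1 kcal/mol lie eight of ten: this step lies inside that span. A median move of -2.1 kcal/mol is less than the scatter around it: the allowance counts for more than the median; for a next step of this class computed alike, add the class's median to its barrier at M06-2X/def2-TZVP and allow 2.2 kcal/mol either way for the barrier at ωB97M-V/def2-TZVP: it held in eight of ten or more of these steps. This step's own barriers, 20.6 kcal/mol at M06-2X/def2-TZVP and 20.5 kcal/mol at ωB97M-V/def2-TZVP, differ by 0.1 kcal/mol; the sum with the median, 18.5 kcal/mol, is 2.0 kcal/mol off, within the allowance; for this one step adding the median widens the miss. This step belongs to the 145 steps counted.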